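Student: In this fragmentation, which has come furthest at the transition state: the breaking of the bond between the ring carbon that bears the hydroxyl group and the methylene carbon of the cyanomethyl group, or one of the two bonds to the migrating hydrogen?

Tutor: Here is the reaction as drawn: `O[C:6]1([CH2:4][C:1]#[N:2])C[CH2:3]1>>[NH:2]=[C:1]=[CH2:4].O[C:6]1=[CH:3]C1`. A cyclopropanol with a cyanomethyl group on its carbinol carbon splits into a ketenimine and a hydroxycyclopropene. N2-H3 forms; C3-H3 and C6-C4 break. The reacting atoms form a ring of six atoms at the transition state. For the side where N2-H3 exists, the product end of the path is one complex in which the product molecules lie side by side.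

In the order reactant end of the path, transition state, product end, the bonds that change have these Wiberg orders (IAO basis, at B3LYP-D3(BJ)/def2-SVP): N2-H3 0.00, 0.54, 0.87; C3-H3 0.95, 0.32, 0.00; C6-C4 0.96, 0.21, 0.00; C6-C3 0.97, 1.44, 1.79; C4-C1 1.06, 1.61, 1.76; C1-N2 2.88, 2.27, 2.14.

Your question was about C6-C4, the link from the ring to the side chain, and the calculation finds that among the bonds that form or break the one furthest along at the transition state is C6-C4, which breaks, at 78% of its change in bond order; the one least far along is N2-H3, which forms, at 63%. H3 starts on a ring methylene carbon next to the carbinol carbon and is drawn on the nitrogen of the ketenimine afterwards. The transition state has a single imaginary frequency of 891i cm-1; of the stretching of the three forming and breaking bonds in that mode C3-H3 makes up the largest share, 60%.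

In e, and once more in the order reactant end of the path, transition state, product end, the named atoms bear these IAO charges, at B3LYP-D3(BJ)/def2-SVP: H3 0.15, 0.23, 0.29; C3 -0.27, -0.30, -0.25; C6 0.22, 0.24, 0.20; C4 -0.29, -0.44, -0.48; C1 0.13, 0.20, 0.24; N2 -0.23, -0.34, -0.35.

C4 is the methylene carbon, joined in the starting nitrile to the carbinol carbon on one side and to the cyano carbon on the other, and drawn as the terminal methylene end of the ketenimine. In the computed charges, on the way to the transition state C4 has become more negative by 0.15 e: the largest such shift among the named atoms. By the transition state the larger part of the shift in charge on the named atoms has taken place. The Wiberg orders of an atom's own changing bonds, summed at the reactant end of the path, then at the transition state, then at the product end: C4 (C6-C4 and C4-C1): 2.02, 1.82, 1.76, with a value at the transition state that is neither its lowest nor its highest by as much as 0.10.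

For this transfer of H3 with cleavage of the side chain from the three-membered ring, the computed path has a barrier in electronic energy above the minimum at the reactant end of the path at ωB97M-V/def2-TZVP//B3LYP-D3(BJ)/def2-SVP in the gas phase that comes to 87.8 kcal/mol.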